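`CC(=O)[N:9](C)[CH:3]=[CH2:2]`

Notes to self. The ring where everything happens has three atoms at the saddle point: N9, C3 and C2. The starting material is `C=CN(C)C(C)=O`, with labels `CC(=O)[N:9](C)[CH:3]=[CH2:2]`. N9 carries a methyl group, an acetyl group and the vinyl group, and C3 is the vinyl carbon attached to N9, with C2 as the terminal methylene end. In the product `CC(=O)[N@@+:9]1(C)[CH2:2][CH-:3]1` the nitrogen is bonded to C2 as well. N9-C2 forms, and C3-C2 drops to a single bond. As drawn, the product has a three-membered ring, N9 has four substituents and a formal positive charge, and C3 carries a formal negative charge. Whole step for reference: `CC(=O)[N:9](C)[CH:3]=[CH2:2]>>CC(=O)[N@@+:9]1(C)[CH2:2][CH-:3]1`.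

All stationary points, meaning the saddle point and the minima on both sides of it, were optimised at B3LYP-D3(BJ)/def2-SVP in the gas phase. The other levels are single points on those geometries.

Questions to keep in mind. How high is the climb from a neutral molecule to a ring with separated formal charges? How much does that number move when the dispersion term is taken out? How much does it move on going to the other level with its other basis set? And how does the energy of the product end respond to the same changes?

Convention before any energy: unless something else is named, an energy here is an electronic energy at B3LYP-D3(BJ)/def2-SVP in the gas phase, and a barrier is counted from the minimum at the reactant end of the path.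

Shifts come ahead of the absolute values. For the dispersion term, at B3LYP-D3(BJ)/def2-SVP, in electronic energy, the D3(BJ) dispersion term moves the barrier, counted from the minimum at the reactant end of the path, by 0.6 kcal/mol, which counts as about the same. Going on to the remaining level, set against B3LYP-D3(BJ)/def2-SVP, M06-2X/def2-TZVP//B3LYP-D3(BJ)/def2-SVP lowers the barrier, counted from the minimum at the reactant end of the path, by 2.0 kcal/mol, both in electronic energy in the gas phase.

Now the barriers themselves, same sequence of levels. The geometry's own level yields a barrier in electronic energy above the minimum at the reactant end of the path at B3LYP-D3(BJ)/def2-SVP in the gas phase that comes to 89.2 kcal/mol. Leaving the dispersion term out, the calculation finds a barrier in electronic energy above the minimum at the reactant end of the path at B3LYP/def2-SVP//B3LYP-D3(BJ)/def2-SVP in the gas phase that comes to 89.7 kcal/mol. The remaining single point has a barrier in electronic energy above the minimum at the reactant end of the path at M06-2X/def2-TZVP//B3LYP-D3(BJ)/def2-SVP in the gas phase that comes to 87.2 kcal/mol.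

Reaction energies, kept apart from the barriers. The optimisation level comes out with a reaction energy of 79.4 kcal/mol in electronic energy between the minima at the two ends of the path at B3LYP-D3(BJ)/def2-SVP in the gas phase. Next in line stands a reaction energy of 80.2 kcal/mol in electronic energy between the minima at the two ends of the path at B3LYP/def2-SVP//B3LYP-D3(BJ)/def2-SVP in the gas phase. To close the set, the computed value is a reaction energy of 74.5 kcal/mol in electronic energy between the minima at the two ends of the path at M06-2X/def2-TZVP//B3LYP-D3(BJ)/def2-SVP in the gas phase.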